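What does this step do to its two molecules, bond by bond, and what does its reaction energy come to?

As drawn, `C1CC1[N+:1](=[CH2:7])[O-:6].N#C[C:4](C#N)=[CH2:5]>>N#C[C:4]1(C#N)[O:6][N:1](C2CC2)[CH2:7][CH2:5]1`, a cyclopropyl group sits on N1 of the left-hand molecule, next to the reacting atoms C7 and O6, and two cyano groups sit on the reacting atom C4 of the alkene.

As drawn, from left to right, this step is a 1,3-dipolar cycloaddition of a nitrone to an alkene.

The nitrone `[CH2:7]=[N+:1]([O-:6])C1CC1` is a neutral molecule with separated formal charges: N1 carries the plus charge, O6 carries the minus charge, and C7 is a methylene end doubly bonded to N1. The alkene `[CH2:5]=[C:4](C#N)C#N` has its double bond between C4 and C5, and C5 is a methylene end. The product `N#C[C:4]1(C#N)[CH2:5][CH2:7][N:1](C2CC2)[O:6]1` is one neutral molecule, an isoxazolidine: a saturated ring of five atoms, N1, O6, C4, C5 and C7.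

Two bonds form, and each joins an atom of the nitrone to an atom of the alkene. C7-C5 forms between the two methylene ends. O6-C4 forms between the oxygen of the nitrone and the carbon that bears the cyano groups. Nothing comes apart: C7-N1 drops to a single bond and C5-C4 drops to a single bond, with each pair of atoms still joined. On the product side, N1 and O6 carry no formal charge. Of the four atoms that take a new bond, C7 and C5 bear hydrogen, two each; O6 and C4 bear none.

In this class two molecules become one; the level is B3LYP-D3(BJ)/def2-SVP in the gas phase, for geometries and harmonic frequencies too; a reaction energy here is the product side's energy less the reactant side's, taken between the separate, relaxed molecules of the two sides; free energies are for ideal gases at 298.15 K, each species at 1 atm.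

For this step the calculation gives a reaction energy of -24.1 kcal/mol in electronic energy and of -8.1 kcal/mol in free energy: its correction is +16.0 kcal/mol.

Two molecules end as one, so free motion has turned into vibration: the entropy term alone comes to +13.4 kcal/mol; beside the entropy term stands +2.6 kcal/mol of zero-point energy and thermal enthalpy.

Class aside, over 22,021 computed steps in which two molecules become one, none larger than 28 non-hydrogen atoms, the median of the corrections is +18.1 kcal/mol and four in five fall between +16.1 kcal/mol and +19.7 kcal/mol; for a similar step of a class not counted here: add 18.1 kcal/mol to its electronic reaction energy; margin 2.0 kcal/mol. The margin is too narrow for some kinds of joining, though, whose correction is only about 15 kcal/mol.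

In this class by itself 493 steps are counted: a median correction of +17.5 kcal/mol, with four in five from +16.6 kcal/mol to +18.5 kcal/mol; this step's own correction lies under that range.

To estimate the reaction energy in free energy of a further step of this class, add 17.5 kcal/mol to its electronic reaction energy and allow 1.0 kcal/mol, as far as that range reaches from the median; the two margins come from how far the corrections scatter; the error of the level itself is in neither.

On this step, by the count of molecules alone, -24.1 kcal/mol plus 18.1 kcal/mol gives -6.0 kcal/mol, 2.1 kcal/mol from the computed -8.1 kcal/mol: outside the count's margin of 2.0 kcal/mol.

By the class's rule the estimate is -24.1 kcal/mol plus 17.5 kcal/mol, or -6.6 kcal/mol: a gap of 1.5 kcal/mol to the computed -8.1 kcal/mol, outside that rule's margin of 1.0 kcal/mol; on this step the class's rule is the closer of the two.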